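How high is the barrier of this step, `C[S@+:2]([CH2:3][CH:5]=[CH2:4])[CH-:8]c1ccc(C#N)cc1>>C[S:2][C@@H:8](c1ccc(C#N)cc1)[CH2:4][CH:5]=[CH2:3]`, and what do I allow for on a next step of its class?

C4-C8 has to be made and C3-S2 has to be broken. As drawn, from left to right, this step is a [2,3]-sigmatropic rearrangement of an allylic sulfonium or ammonium ylide. The reactant, `[CH2:4]=[CH:5][CH2:3][S@@+:2](C)[CH-:8]c1ccc(C#N)cc1`, is a neutral molecule with two formal charges on adjacent atoms: S2 carries the plus charge and C8, bonded directly to it, carries the minus charge. Three carbons stand on S2: a methyl group, C8 and C3. C3 is one methylene end of the allyl group, whose chain runs C3, C5, C4, with the double bond drawn between C5 and C4. C4 is the terminal methylene of that double bond. C8 bears one hydrogen and a phenyl ring with a cyano group para to it. As C4-C8 forms and C3-S2 breaks, C4-C5 drops to a single bond and C5-C3 rises to a double bond, in the same step. In the product, `[CH2:3]=[CH:5][CH2:4][C@@H:8]([S:2]C)c1ccc(C#N)cc1`, the new bond C4-C8 makes C8 a stereocentre, S2 is an uncharged sulfide sulfur, and C3 is the terminal methylene of the new double bond.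

Counted from the reactant at its lowest located minimum: electronic energies, gas phase, geometries from B3LYP-D3(BJ)/def2-SVP throughout. 5.4 kcal/mol at B3LYP-D3(BJ)/def2-SVP, 7.1 kcal/mol at B3LYP-D3(BJ)/def2-TZVP: this step's barrier moves by +1.7 kcal/mol between the two. The moves of 67 steps computed alike in its class have the median +1.5 kcal/mol; eight of ten of those steps lie between -0.1 kcal/mol and +2.3 kcal/mol: this step lies inside that span. Here the allowance outweighs the class's median move, +1.5 kcal/mol; take the barrier at B3LYP-D3(BJ)/def2-SVP of a next step computed alike and add the median of its class; the barrier at B3LYP-D3(BJ)/def2-TZVP should lie within 1.6 kcal/mol of that: eight of ten or more of the counted steps lay inside. Left as they are, this step's two barriers are 1.7 kcal/mol apart; after the median is added the sum, 6.9 kcal/mol, stands 0.2 kcal/mol away, within the allowance. This step is itself among the 67 steps counted.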